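`NN(O)[NH:7][CH2:2][O:6][CH3:3]`

To make: C3-N7. To break: C3-O6 and C2-N7. On top of that, C2-O6 rises to a double bond. The step as drawn is `NN(O)[NH:7][CH2:2][O:6][CH3:3]>>[O:6]=[CH2:2].NN(O)[NH:7][CH3:3]`.

Reading the reactant `NN(O)[NH:7][CH2:2][O:6][CH3:3]` atom by atom: the methyl carbon C3 sits on O6, O6 sits on the methylene carbon C2, and C2 sits on N7. N7 carries one hydrogen and is joined to a further nitrogen, which holds an amino group and a hydroxy group. That outer nitrogen and its two groups stand on no list of changing bonds. The chain C3, O6, C2, N7 is where everything happens. C3 has to end up on N7, and the unit of C2 and O6 has to leave as `C=O`, with `CNN(N)O` as the other product. These four are the reacting atoms, and at the transition state they form a ring of four atoms.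

One bond forms and two break, and the drawing leaves several things open. Where on the path does the transition state lie? How high is it? How many stages does the path have? Do the bonds change together or one after the other?

A note to self on conventions: energies are given in electronic energy at B3LYP-D3(BJ)/def2-SVP in the gas phase, unless something else is named, and a barrier is counted from the minimum at the reactant end of the path. Also, the charges are IAO charges and the bond orders are of Wiberg's kind, in the IAO basis.

Take the three distances C3-N7, C3-O6 and C2-N7 at the reactant side of the stretch. At 3% of the stretch of the path in which the bonds change the electronic energy at B3LYP-D3(BJ)/def2-SVP in the gas phase is 43.4 kcal/mol above the minimum at the reactant end of the path, with C3-N7 at 2.30 Å (bond order 0.08), C3-O6 at 1.76 Å (0.84), C2-N7 at 1.45 Å (1.00).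

Now the top of the climb, and where it sits. The transition state lies at 27% of the stretch of the path in which the bonds change. As for its character, judged by how far the bond changes have come, the transition state is early. The saddle point carries a 70.7 kcal/mol barrier in electronic energy above the minimum at the reactant end of the path at B3LYP-D3(BJ)/def2-SVP in the gas phase, and right beside it stands a 74.3 kcal/mol barrier in electronic energy above the minimum at the reactant end of the path at ωB97M-V/def2-TZVP//B3LYP-D3(BJ)/def2-SVP in the gas phase. And the number of stages? The path has a single stage.

Then the sequence. C2-N7 is the bond that ties the leaving unit to N7, and the thing to settle is how it stands against the two bonds at C3. Along the path C2-N7 lags behind C3-N7, and along the path C2-N7 lags behind C3-O6. Each bond also has its own mark on the stretch: C3-N7 is half changed at 29% of the stretch of the path in which the bonds change, C3-O6 is half changed at 23% of that stretch, and C2-N7 is half changed at 62% of that stretch.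

One more look at the molecule, at the other edge of the stretch. The bond to read there is C2-N7, next to C3-N7 and C3-O6. At 99% of the stretch of the path in which the bonds change the electronic energy at B3LYP-D3(BJ)/def2-SVP in the gas phase is 9.9 kcal/mol above the minimum at the reactant end of the path, with C3-N7 at 1.46 Å (bond order 1.00), C3-O6 at 2.96 Å (0.01), C2-N7 at 2.19 Å (0.20). At 99% of that stretch the path is not yet at its end: the energy there lies 5.2 kcal/mol above the minimum at the product end of the path. The whole step has a reaction energy in electronic energy between the minima at the two ends of the path at B3LYP-D3(BJ)/def2-SVP in the gas phase that comes to 4.7 kcal/mol.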